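`CCC[c:8]1[n:2][n:7](C2CC2)[c:5](=O)[o:1]1`

A propyl group sits on C8 of `CCC[c:8]1[n:2][n:7](C2CC2)[c:5](=O)[o:1]1` and a cyclopropyl group on N7, and C5, between N7 and O1, carries an exocyclic oxygen. The ring has five members. The step as drawn is `CCC[c:8]1[n:2][n:7](C2CC2)[c:5](=O)[o:1]1>>CCC[C:8]#[N+:2][N-:7]C1CC1.O=[C:5]=[O:1]`. The step drawn here, read from left to right, is a loss of carbon dioxide from a 1,3,4-oxadiazol-2(3H)-one to a nitrile imine. Two ring bonds break, C8-O1 and N7-C5, and C5 leaves with its two oxygens as carbon dioxide. C8, N2 and N7 remain as a chain with the propyl and cyclopropyl groups at its ends.

From the structures alone, one would expect both breaking bonds to be reasonably strong. The forecaster reasoned that the ring would have to distort and that its pi system would reorganise. The forecaster expected this extrusion to need strong heating, and it judged the barrier from that. The forecaster reasoned that the gain from carbon dioxide would be offset by the cost of opening the ring and the high energy of the nitrile imine, and it expected the step to be clearly uphill.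

Any figure for this step needs a stated convention. Unless something else is named, an energy here is an electronic energy at ωB97M-V/def2-TZVP on geometries from B3LYP-D3(BJ)/def2-SVP in the gas phase and a barrier is counted from the reactant at its lowest located minimum. The calculation finds a 60.6 kcal/mol barrier in electronic energy above the reactant at its lowest located minimum at ωB97M-V/def2-TZVP//B3LYP-D3(BJ)/def2-SVP in the gas phase. The blind forecast of 42.0 kcal/mol for the barrier in electronic energy above the reactant at its lowest located minimum at ωB97M-V/def2-TZVP//B3LYP-D3(BJ)/def2-SVP in the gas phase turned out 18.6 kcal/mol too low.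

The same saddle point can be referred to a second starting point, the minimum that the path itself reaches on the reactant side. That zero yields a 59.0 kcal/mol barrier in electronic energy above the minimum at the reactant end of the path at ωB97M-V/def2-TZVP//B3LYP-D3(BJ)/def2-SVP in the gas phase.

The structures can also be carried unchanged through other levels. Level after level on the same structures (the saddle point and the minima on both sides, from B3LYP-D3(BJ)/def2-SVP), the barrier in electronic energy above the reactant at its lowest located minimum in the gas phase reads 53.9 kcal/mol at B3LYP-D3(BJ)/def2-SVP, 55.4 kcal/mol at B3LYP-D3(BJ)/6-31G(d), 59.3 kcal/mol at M06-2X/def2-TZVP and 60.6 kcal/mol at ωB97M-V/def2-TZVP. Two shifts against the level of the geometries complete the comparison. With B3LYP-D3(BJ)/def2-SVP as the reference, B3LYP-D3(BJ)/6-31G(d)//B3LYP-D3(BJ)/def2-SVP gives a barrier, counted from the reactant at its lowest located minimum, that is 1.5 kcal/mol higher, in electronic energy in the gas phase. With B3LYP-D3(BJ)/def2-SVP as the reference, M06-2X/def2-TZVP//B3LYP-D3(BJ)/def2-SVP gives a barrier, counted from the reactant at its lowest located minimum, that is 5.4 kcal/mol higher, in electronic energy in the gas phase.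

The step closes with a reaction energy of 53.0 kcal/mol in electronic energy between the separate, relaxed molecules of the two sides at ωB97M-V/def2-TZVP//B3LYP-D3(BJ)/def2-SVP in the gas phase. The blind forecast of 22.0 kcal/mol for the reaction energy in electronic energy between the separate, relaxed molecules of the two sides at ωB97M-V/def2-TZVP//B3LYP-D3(BJ)/def2-SVP in the gas phase turned out 31.0 kcal/mol too low. The calculation also reports a reaction energy of 46.8 kcal/mol in electronic energy between the minima at the two ends of the path at ωB97M-V/def2-TZVP//B3LYP-D3(BJ)/def2-SVP in the gas phase. Beside it stands a reaction energy of 40.9 kcal/mol in electronic energy between the minima at the two ends of the path at B3LYP-D3(BJ)/def2-SVP in the gas phase.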